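The step under discussion is `CC(=O)/[CH:8]=[N+:3](/C)[O-:5].C[C:7]#[C:4]c1ccccn1>>CC(=O)[C@H:8]1[N:3](C)[O:5][C:4](c2ccccn2)=[C:7]1C`. An acetyl group is bonded to C8 of the nitrone, and C8 also carries one hydrogen. C8 is joined by a double bond to N3, which bears a methyl group, the formal positive charge and O5, and O5 bears the formal negative charge. In the alkyne, a methyl group is bonded to C7. C4 carries a pyridine ring, attached through the ring carbon beside the ring nitrogen. Two new bonds must form, C8-C7 and O5-C4, and these close a five-membered ring made up of C8, N3, O5, C4 and C7. In the product as drawn, C7-C4 is a double bond and C8-N3 a single bond, while the acetyl group, both methyl groups and the pyridine ring remain in place.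

As drawn, from left to right, this step is a 1,3-dipolar cycloaddition of a nitrone to an alkyne.

The saddle point and the minima on both sides were optimised at B3LYP-D3(BJ)/def2-SVP, and every other level discussed here is a single point on those structures. At the saddle point the reacting atoms form a ring of five atoms, and the carbonyl group on C8 is s-trans. How high is the barrier at the level of the geometry, and what reaction energy belongs to it? How far do these numbers differ when the basis set is exchanged, and how far when functional and basis set are both exchanged?

The setting, unless another is named: electronic energy, B3LYP-D3(BJ)/def2-SVP, the gas phase, with a barrier measured from the separated molecules. For the saddle point, the calculation gives a barrier of 7.6 kcal/mol at B3LYP-D3(BJ)/def2-SVP in the gas phase, in electronic energy, above the separated molecules. The step as a whole comes out with a reaction energy of -49.3 kcal/mol at B3LYP-D3(BJ)/def2-SVP in the gas phase, in electronic energy, between the separate, relaxed molecules of the two sides.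

The basis set is the first thing to exchange. A single point on the same structures yields a barrier of 7.5 kcal/mol at B3LYP-D3(BJ)/6-31G(d)//B3LYP-D3(BJ)/def2-SVP in the gas phase, in electronic energy, above the separated molecules. For the two sides of the step, the same single points yield a reaction energy of -49.9 kcal/mol at B3LYP-D3(BJ)/6-31G(d)//B3LYP-D3(BJ)/def2-SVP in the gas phase, in electronic energy, between the separate, relaxed molecules of the two sides. In electronic energy in the gas phase, the change from B3LYP-D3(BJ)/def2-SVP to B3LYP-D3(BJ)/6-31G(d)//B3LYP-D3(BJ)/def2-SVP moves the barrier, counted from the separated molecules, by 0.1 kcal/mol: the two values count as about the same.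

The remaining exchange takes in functional and basis set both. On the same structures, the computed value is a barrier of 15.4 kcal/mol at ωB97X-D/def2-TZVP//B3LYP-D3(BJ)/def2-SVP in the gas phase, in electronic energy, above the separated molecules. The two sides of the step are separated by a reaction energy of -47.4 kcal/mol at ωB97X-D/def2-TZVP//B3LYP-D3(BJ)/def2-SVP in the gas phase, in electronic energy, between the separate, relaxed molecules of the two sides. In electronic energy in the gas phase, the change from B3LYP-D3(BJ)/def2-SVP to ωB97X-D/def2-TZVP//B3LYP-D3(BJ)/def2-SVP raises the barrier, counted from the separated molecules, by 7.8 kcal/mol.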